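The azide `CS(=O)(=O)[N:6]=[N+:4]=[N-:8]` carries a methylsulfonyl group on its terminal nitrogen N6. The other terminal nitrogen, N8, bears no substituent, and N4 stands between the two. The alkene `C/[CH:2]=[CH:1]\OC` has a methoxy group on C1 and a methyl group on C2, and each of these two carbons keeps one hydrogen. With labels on the reacting atoms, the step is `CS(=O)(=O)[N:6]=[N+:4]=[N-:8].CO/[CH:1]=[CH:2]\C>>CO[C@@H:1]1[N:8]=[N:4][N:6](S(C)(=O)=O)[C@@H:2]1C`. As drawn, from left to right, this step is a 1,3-dipolar cycloaddition of an azide to an alkene. The new bonds are N6-C2 and N8-C1, which link the two molecules at both ends of the azide in the product `CO[C@@H:1]1[N:8]=[N:4][N:6](S(C)(=O)=O)[C@@H:2]1C`. C2-C1 drops to a single bond, and N6-N4 drops to a single bond.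

At the saddle point the reacting atoms form a ring of five atoms. That saddle point and the minima on both sides were optimised at B3LYP-D3(BJ)/def2-SVP, the geometry's own level, and every other level here is a single point on those geometries. How high is the barrier at the geometry's own level? What do the other levels give for the same saddle point, and how far does each number differ from the first?

What follows is electronic energy at B3LYP-D3(BJ)/def2-SVP in the gas phase, with each barrier counted from the separated molecules, wherever nothing else is named. For this saddle point the calculation gives a barrier of 12.5 kcal/mol in electronic energy above the separated molecules at B3LYP-D3(BJ)/def2-SVP in the gas phase. The next two levels are B3LYP/6-31G(d) and B3LYP/def2-SVP, one basis set after the other. The first of this pair gives a barrier of 19.2 kcal/mol in electronic energy above the separated molecules at B3LYP/6-31G(d)//B3LYP-D3(BJ)/def2-SVP in the gas phase. The second yields a barrier of 20.7 kcal/mol in electronic energy above the separated molecules at B3LYP/def2-SVP//B3LYP-D3(BJ)/def2-SVP in the gas phase. Then come B3LYP-D3(BJ)/6-31G(d) and B3LYP-D3(BJ)/def2-TZVP. From the first of these the calculation obtains a barrier of 11.0 kcal/mol in electronic energy above the separated molecules at B3LYP-D3(BJ)/6-31G(d)//B3LYP-D3(BJ)/def2-SVP in the gas phase. The second of these pair gives a barrier of 16.5 kcal/mol in electronic energy above the separated molecules at B3LYP-D3(BJ)/def2-TZVP//B3LYP-D3(BJ)/def2-SVP in the gas phase.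

Now the step as a whole. The computed value for the two sides is a reaction energy of -28.9 kcal/mol in electronic energy between the separate, relaxed molecules of the two sides at B3LYP-D3(BJ)/def2-SVP in the gas phase. The first pair of single points comes out with a reaction energy of -21.5 kcal/mol in electronic energy between the separate, relaxed molecules of the two sides at B3LYP/6-31G(d)//B3LYP-D3(BJ)/def2-SVP in the gas phase and a reaction energy of -20.6 kcal/mol in electronic energy between the separate, relaxed molecules of the two sides at B3LYP/def2-SVP//B3LYP-D3(BJ)/def2-SVP in the gas phase. The second pair gives a reaction energy of -29.9 kcal/mol in electronic energy between the separate, relaxed molecules of the two sides at B3LYP-D3(BJ)/6-31G(d)//B3LYP-D3(BJ)/def2-SVP in the gas phase and a reaction energy of -20.4 kcal/mol in electronic energy between the separate, relaxed molecules of the two sides at B3LYP-D3(BJ)/def2-TZVP//B3LYP-D3(BJ)/def2-SVP in the gas phase.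

How far, then, does each barrier lie from that of the geometry's own level? For the first single point, from B3LYP-D3(BJ)/def2-SVP to B3LYP/6-31G(d)//B3LYP-D3(BJ)/def2-SVP the barrier, counted from the separated molecules, rises by 6.7 kcal/mol; both barriers are in electronic energy in the gas phase. For its partner with the other basis set, from B3LYP-D3(BJ)/def2-SVP to B3LYP/def2-SVP//B3LYP-D3(BJ)/def2-SVP the barrier, counted from the separated molecules, rises by 8.2 kcal/mol; both barriers are in electronic energy in the gas phase. Turning to the second pair, from B3LYP-D3(BJ)/def2-SVP to B3LYP-D3(BJ)/6-31G(d)//B3LYP-D3(BJ)/def2-SVP the barrier, counted from the separated molecules, falls by 1.5 kcal/mol; both barriers are in electronic energy in the gas phase. Finally, from B3LYP-D3(BJ)/def2-SVP to B3LYP-D3(BJ)/def2-TZVP//B3LYP-D3(BJ)/def2-SVP the barrier, counted from the separated molecules, rises by 4.0 kcal/mol; both barriers are in electronic energy in the gas phase. Outside that comparison, ωB97M-V/def2-TZVP, which benchmarks usually find more accurate, gives this step a barrier of 20.4 kcal/mol and a reaction energy of -30.8 kcal/mol on the same geometries.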